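Look first at what sits around the ring. The starting material `CN(C)C(=O)[C:5]1=[CH:9][CH2:1][O:3][C:8](=O)[CH2:2]1` is a six-membered ring with an ester group built into it: C8 carries the carbonyl oxygen and is tied to the ring oxygen O3. Each end of that ester has a methylene neighbour. C2 stands between C8 and C5, and C1 stands between O3 and C9. C5 and C9 share the ring's carbon-carbon double bond, and C5 also carries the dimethylamide group, which keeps all its own bonds through this step.

Now push the bonds around. Two bonds break, C2-C8 and C1-O3. C8, O3 and the carbonyl oxygen end up as carbon dioxide, `O=[C:8]=[O:3]`, and O3-C8 rises to a double bond. In the carbon piece, C2-C5 rises to a double bond, C9-C1 rises to a double bond, and C5-C9 drops to a single bond. The ring is gone, and what remains is the open chain `[CH2:1]=[CH:9][C:5](=[CH2:2])C(=O)N(C)C`, still with the dimethylamide group on C5.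

The saddle point of this step and the minima on both sides were optimised at B3LYP-D3(BJ)/def2-SVP in the gas phase. Every other level named here is a single point on those same geometries. A synthetic chemist usually meets one barrier in a paper, with one level written beside it. So what happens to this barrier when that level changes? What does the dispersion term contribute? What does a change of basis set do, and what do the levels built on other functionals do? Unless something else is named, an energy here is an electronic energy at B3LYP-D3(BJ)/def2-SVP in the gas phase, and a barrier is counted from the reactant at its lowest located minimum.

Take the dispersion term to begin with: at B3LYP-D3(BJ)/def2-SVP, in electronic energy, the D3(BJ) dispersion term lowers the barrier, counted from the reactant at its lowest located minimum, by 2.1 kcal/mol. Then the basis set, with the functional kept: going from B3LYP-D3(BJ)/def2-SVP to B3LYP-D3(BJ)/6-31G(d)//B3LYP-D3(BJ)/def2-SVP, in electronic energy in the gas phase, lowers the barrier, counted from the reactant at its lowest located minimum, by 1.1 kcal/mol. Next comes a change of functional and basis set in a single step: going from B3LYP-D3(BJ)/def2-SVP to M06-2X/6-31G(d)//B3LYP-D3(BJ)/def2-SVP, in electronic energy in the gas phase, raises the barrier, counted from the reactant at its lowest located minimum, by 9.4 kcal/mol. Then a different functional on the same basis set: going from B3LYP-D3(BJ)/def2-SVP to PBE0-D3(BJ)/def2-SVP//B3LYP-D3(BJ)/def2-SVP, in electronic energy in the gas phase, raises the barrier, counted from the reactant at its lowest located minimum, by 5.7 kcal/mol.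

With those shifts written down, how high is the barrier itself at each level? The barrier in electronic energy above the reactant at its lowest located minimum in the gas phase, always with the saddle point and the minima on both sides as optimised at B3LYP-D3(BJ)/def2-SVP, comes to 38.8 kcal/mol at B3LYP-D3(BJ)/def2-SVP, 40.8 kcal/mol at B3LYP/def2-SVP, 37.7 kcal/mol at B3LYP-D3(BJ)/6-31G(d), 48.2 kcal/mol at M06-2X/6-31G(d) and 44.5 kcal/mol at PBE0-D3(BJ)/def2-SVP.

That leaves the far end of the step, the ring set against its two products. What does each level say about that difference? For the starting level, the calculation has a 3.8 kcal/mol reaction energy in electronic energy between the separate, relaxed molecules of the two sides at B3LYP-D3(BJ)/def2-SVP in the gas phase. Next in the same order stands a 0.5 kcal/mol reaction energy in electronic energy between the separate, relaxed molecules of the two sides at B3LYP/def2-SVP//B3LYP-D3(BJ)/def2-SVP in the gas phase. The change of basis set brings a 4.9 kcal/mol reaction energy in electronic energy between the separate, relaxed molecules of the two sides at B3LYP-D3(BJ)/6-31G(d)//B3LYP-D3(BJ)/def2-SVP in the gas phase. The two remaining levels give a 9.0 kcal/mol reaction energy in electronic energy between the separate, relaxed molecules of the two sides at M06-2X/6-31G(d)//B3LYP-D3(BJ)/def2-SVP in the gas phase and an 11.1 kcal/mol reaction energy in electronic energy between the separate, relaxed molecules of the two sides at PBE0-D3(BJ)/def2-SVP//B3LYP-D3(BJ)/def2-SVP in the gas phase. Outside that comparison, ωB97M-V/def2-TZVP, which benchmarks usually find more accurate, gives this step a barrier of 44.4 kcal/mol and a reaction energy of +2.4 kcal/mol on the same geometries.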